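Take only what the drawing shows. In `CC[C@H:9]([CH2:4]C(F)(F)F)[O:5][C:1](SC)=[S:3]` C9 carries O5, O5 is bonded to C1, and C1 bears the thiocarbonyl sulfur S3 and a methylthio group. C4 stands next to C9 and carries H4 and a trifluoromethyl group. In `CC[C@H:9]([CH2:4]C=O)[O:5][C:1](SC)=[S:3]` C4 carries a formyl group in that place, and nothing else differs. The reaction as drawn is `CC[C@H:9]([CH2:4]C(F)(F)F)[O:5][C:1](SC)=[S:3]>>CC/[CH:9]=[CH:4]/C(F)(F)F.CS[C:1](=[O:5])[SH:3]`: H4-S3 forms, H4-C4 breaks and C9-O5 breaks, with the reacting atoms in a ring of six atoms. The varied group therefore sits on an atom that loses a bond.

What should the swap do to the barrier? The forecaster reasoned that both groups would pull electron density and make H4 easier to remove. It expected the formyl group to conjugate with the forming double bond and to spread negative charge from C4 onto its oxygen. It thought the trifluoromethyl group could offer inductive pull alone. The forecaster concluded that the formyl member would have the lower barrier, and it guessed a size for the gap between the two.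

What follows is electronic energy at ωB97M-V/def2-TZVP on geometries from B3LYP-D3(BJ)/def2-SVP in the gas phase, with each barrier counted from the reactant at its lowest located minimum, wherever nothing else is named. The blind forecast that the formyl member would have the lower barrier holds: the barrier in electronic energy above the reactant at its lowest located minimum at ωB97M-V/def2-TZVP//B3LYP-D3(BJ)/def2-SVP in the gas phase for the trifluoromethyl member, 42.0 kcal/mol, is higher than that for the formyl member, 37.4 kcal/mol. On the size of that gap, the blind forecast of 3.0 kcal/mol for the gap by which the formyl member would lie below the other, both barriers taken in electronic energy above the reactant at its lowest located minimum at ωB97M-V/def2-TZVP//B3LYP-D3(BJ)/def2-SVP in the gas phase, came out 1.6 kcal/mol too small, which counts as a hit.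

How far does the swap on C4 shift the barrier, then? In the calculation, the barrier in electronic energy above the reactant at its lowest located minimum at ωB97M-V/def2-TZVP//B3LYP-D3(BJ)/def2-SVP in the gas phase of the formyl member lies 4.6 kcal/mol below that of the trifluoromethyl member.

How far has each bond come at the transition state? Bond orders are Wiberg bond orders in the IAO basis, at B3LYP-D3(BJ)/def2-SVP. The group stands on C4. The next bond to ask about is H4-C4, along with H4-S3 on the other side of the same hydrogen. The two members are about the same in the mean share of their change in bond order that the three forming and breaking bonds have made, the share of its change in bond order that H4-S3 has made and the share of its change in bond order that H4-C4 has made, all at the transition state. For the hydrogen in transit, at the transition state of the trifluoromethyl member, H4-C4 and H4-S3 are about equally far along, and at the transition state of the formyl member, H4-C4 and H4-S3 are about equally far along.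

What of C9-O5, the bond that frees the oxygen? The calculation finds that the share of its change in bond order that C9-O5 has made at the transition state of the formyl member, 60%, is smaller than that at the transition state of the trifluoromethyl member, 69%. Set beside the bonds to H4, at the transition state of the trifluoromethyl member, H4-S3 is less advanced than C9-O5, and at the transition state of the trifluoromethyl member, H4-C4 is less advanced than C9-O5.

How evenly do the bonds change? The synchronicity at the transition state of the trifluoromethyl member, 0.83, is smaller than that at the transition state of the formyl member, 0.89. Where on the path does the saddle point stand? The transition state is central in both members. Where does the step end? The reaction energy in electronic energy between the separate, relaxed molecules of the two sides at ωB97M-V/def2-TZVP//B3LYP-D3(BJ)/def2-SVP in the gas phase for the trifluoromethyl member, 14.3 kcal/mol, is higher than that for the formyl member, 9.7 kcal/mol.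

Does the ordering of the barriers hang on one method? The barrier in electronic energy above the reactant at its lowest located minimum at B3LYP-D3(BJ)/def2-SVP in the gas phase for the formyl member, 32.0 kcal/mol, is lower than that for the trifluoromethyl member, 37.4 kcal/mol.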